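We start at the reactant end of the path, with the two molecules side by side and every bond still as drawn. On the left of the board is `Fc1cccc([C:6]#[N+:9][O-:7])c1`: a fluorophenyl ring carrying the carbon C6, which is triply bonded to N9, and N9 bears the oxide oxygen O7. On the right is `C/[CH:2]=[CH:3]/C=O`: a methyl group on C2, a double bond from C2 to C3, and the aldehyde group on C3. The product is `C[C@@H:2]1[C:6](c2cccc(F)c2)=[N:9][O:7][C@H:3]1C=O`, a five-membered ring.

Let us read off the drawing what has to happen. C6-C2 forms and O7-C3 forms. C6-N9 drops to a double bond, and C2-C3 drops to a single bond. The reacting atoms C6, N9, O7, C3 and C2 make up a ring of five atoms at the transition state, and the enal takes part in its s-cis shape.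

What is open? How high is the climb? Where on the path does the top lie? And do the two new bonds close together or one after the other?

Before we follow any bond we fix our terms: by bond order is meant the Wiberg bond order in the IAO basis, by charge the IAO charge. For the energies, the level is B3LYP-D3(BJ)/def2-SVP in the gas phase and the energies are given in electronic energy, unless something else is named; a barrier is counted from the complex of the two partners.

Now we walk along. The thing to look at near the start of the stretch is the distance between the ends of the two partners, carbon to carbon and oxygen to carbon. In the calculation, 2% into the stretch of the path in which the bonds change, the electronic energy at B3LYP-D3(BJ)/def2-SVP in the gas phase stands at 10.5 kcal/mol above the complex of the two partners; C6-C2 is 2.53 Å long (bond order 0.07), O7-C3 is 2.64 Å long (0.04).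

Where is the top? On this path the transition state comes at 32% of the stretch of the path in which the bonds change. The climb itself comes out as a 16.1 kcal/mol barrier in electronic energy above the complex of the two partners at B3LYP-D3(BJ)/def2-SVP in the gas phase. On the same geometries, the second method gives an 18.8 kcal/mol barrier in electronic energy above the complex of the two partners at ωB97M-V/def2-TZVP//B3LYP-D3(BJ)/def2-SVP in the gas phase.

Past the top we keep our eyes on the same two contacts and ask how each of them stands on the product side. The computed path says that 75% into the stretch of the path in which the bonds change, the electronic energy at B3LYP-D3(BJ)/def2-SVP in the gas phase stands at 6.0 kcal/mol below the complex of the two partners; C6-C2 is 1.62 Å long (bond order 0.89), O7-C3 is 1.95 Å long (0.61).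

That leaves the question of sequence. We can mark on the board the place where each new bond passes its midpoint. For the carbon-carbon contact, C6-C2 is half changed at 42% of the stretch of the path in which the bonds change. For the oxygen-carbon contact, O7-C3 is half changed at 60% of that stretch. Is there any stop between them, any resting place on the way to the ring? According to the calculation, the path runs in one stage. As for the sequence of the two closures, along the path C6-C2 changes before O7-C3.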